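Three bonds are drawn as made or broken, and they can be read straight off the reaction: `C[Se@@:1](=[O:9])[C:4](C)(C)[CH2:2]C(F)F>>C[Se:1][OH:9].C[C:4](C)=[CH:2]C(F)F`. H2-O9 forms, H2-C2 breaks and C4-Se1 breaks.

As drawn, from left to right, this step is a selenoxide syn elimination.

Take the left side atom by atom, the way you would check a drawing before planning anything. Se1 carries a methyl group, O9 on a double bond, and C4. C4 carries two methyl groups and C2. C2 carries H2, one further hydrogen and the difluoromethyl group. On the right side there are two separate molecules. In one, O9 holds the former H2 and is joined to Se1 by a single bond, and Se1 keeps its methyl group. In the other, which has no selenium, C2-C4 rises to a double bond. The job is plain enough: H2 has to travel from C2 to O9, and C4 has to come free of Se1.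

Two conventions go down here. Unless something else is named, barriers are counted from the minimum at the reactant end of the path and given in electronic energy, in the gas phase, at B3LYP-D3(BJ)/def2-SVP. By bond order is meant the Wiberg bond order in the IAO basis.

The hydrogen moving between C2 and O9 is the thing to watch. Where on the path does the transition state lie? The transition state comes at 39% of the stretch of the path in which the bonds change. At that place, look at H2 with its two neighbours C2 and O9, and at the link from C4 to Se1: the point at 39% of the stretch of the path in which the bonds change has an electronic energy at B3LYP-D3(BJ)/def2-SVP in the gas phase of 13.2 kcal/mol above the minimum at the reactant end of the path, with 1.28 Å for H2-O9 (bond order 0.41), 1.33 Å for H2-C2 (0.48), 2.50 Å for C4-Se1 (0.44). The climb for the step comes out as a 13.2 kcal/mol barrier above the minimum at the reactant end of the path, in electronic energy at B3LYP-D3(BJ)/def2-SVP in the gas phase. Beside it stands a 20.0 kcal/mol barrier above the minimum at the reactant end of the path, in electronic energy at ωB97M-V/def2-TZVP//B3LYP-D3(BJ)/def2-SVP in the gas phase.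

Now the two bonds to H2. Which of them has come further at the transition state? H2-C2 and H2-O9 are about equally far along at the transition state. Do H2-C2 and H2-O9 change one after the other, or side by side? Along the path H2-C2 and H2-O9 change together. Taking in C4-Se1 as well, is the transition state early, central or late? Early or late is judged here by the bond orders: on average the three forming and breaking bonds have come 45% of their way at the transition state (early under 40%, late over 60%), which makes it central; the place on the way, in per cent of the stretch, is a second measure. As for the whole course, the path runs in one stage.

Now go on toward the product side and take the same three bonds again, H2-O9, H2-C2 and C4-Se1: the point at 99% of the stretch of the path in which the bonds change has an electronic energy at B3LYP-D3(BJ)/def2-SVP in the gas phase of 2.3 kcal/mol below the minimum at the reactant end of the path, with 0.98 Å for H2-O9 (bond order 0.81), 1.98 Å for H2-C2 (0.06), 2.96 Å for C4-Se1 (0.07). The path goes on beyond the point at 99% of that stretch: the energy there is still 4.7 kcal/mol above the minimum at the product end of the path. For the whole step the calculation gives a -7.0 kcal/mol reaction energy between the minima at the two ends of the path, in electronic energy at B3LYP-D3(BJ)/def2-SVP in the gas phase.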